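Two new bonds have to be made in `CCC=[C:2]=[O:5].CO[C:4](C)=[C:1]=O>>CC/C=[C:2]1/[O:5][C:1](=O)[C@:4]1(C)OC`: C4-C2 forms and C1-O5 forms, while C4-C1 and C2-O5, each drawn double, drop to a single bond.

As drawn, from left to right, this step is a [2+2] cycloaddition of two ketenes to a 4-alkylidene beta-lactone (the diketene type).

Which molecules enter? The left-hand ketene, `CCC=[C:2]=[O:5]`, has C2 as its middle carbon, double-bonded to O5 on one side and, on the other, to a carbon that bears an ethyl group. The right-hand ketene, `CO[C:4](C)=[C:1]=O`, has C1 as its middle carbon and C4 at its far end, and C4 bears a methoxy group and a methyl group.

What comes out? The right side of the arrow is one molecule, `CC/C=C1/OC(=O)[C@]1(C)OC`, with a four-membered ring that holds one oxygen.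

What sits at each reacting atom on that side? C4 holds four single bonds, to C1, to C2, to the methoxy oxygen and to the methyl group, and it is drawn as a stereocentre of one configuration. C1 is the lactone carbonyl carbon, and the oxygen it carried in the ketene is its carbonyl oxygen. O5 is the ring oxygen, singly bonded to C1 and C2. C2 bears the exocyclic double bond to the ethyl-bearing carbon, drawn with one defined geometry.

Energies, geometries and harmonic frequencies alike come from B3LYP-D3(BJ)/def2-SVP, gas phase; both reaction energies are taken between the separate, relaxed molecules of the two sides, the reactant side's energy being taken off the product side's; the class is one in which two molecules become one; free energies are for ideal gases at 298.15 K, each species at 1 atm.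

For this step the calculation gives a reaction energy of -41.0 kcal/mol in electronic energy and of -22.7 kcal/mol in free energy: its correction is +18.3 kcal/mol.

Two molecules end as one, so free motion has turned into vibration: the entropy term alone comes to +15.3 kcal/mol; beside the entropy term stands +3.0 kcal/mol of zero-point energy and thermal enthalpy.

Leaving the class aside and counting all 22,021 computed steps in which two molecules become one, none larger than 28 non-hydrogen atoms, the corrections centre on a median of +18.1 kcal/mol, with four in five between +16.1 kcal/mol and +19.7 kcal/mol; for a step whose class is not counted, that gives: electronic reaction energy plus 18.1 kcal/mol, margin 2.0 kcal/mol. That count is mostly of cycloadditions, though, and a whole class of any kind can lie outside its margin, often at about 15 kcal/mol.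

Within the class, over 134 counted steps, the correction has its median at +17.4 kcal/mol; +16.9 kcal/mol to +18.1 kcal/mol holds four of five; this step lies over that range.

The reaction energy in free energy of a further step of this class is estimated by its electronic reaction energy plus 17.4 kcal/mol, the margin being 0.7 kcal/mol (how far that range reaches from its median); both margins are on the correction between the two kinds of energy, neither on the level's own error.

For this step the count of molecules alone leads to -22.9 kcal/mol, the calculation to -22.7 kcal/mol: a gap of 0.2 kcal/mol, inside the count's margin of 2.0 kcal/mol.

The class's rule yields -41.0 kcal/mol plus 17.4 kcal/mol, that is -23.6 kcal/mol, and leaves 0.9 kcal/mol to the computed -22.7 kcal/mol: outside the class's margin of 0.7 kcal/mol; on this step the rule by the count of molecules is the closer of the two.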